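All right, let us put the step on the board: `Fc1ccccc1[CH2:2][CH2:1][O:4][CH:3]=[O:6]>>[OH:6][CH:3]=[O:4].Fc1ccccc1[CH:2]=[CH2:1]`. C2 carries H2 and the benzene ring, with fluorine on the ring position next to the point of attachment. Its neighbour C1 carries O4, the oxygen that ties the ester group to the two-carbon chain. C3 is the ester carbon, and it bears O6 as its doubly bonded oxygen. Reading across the arrow, H2-O6 forms, H2-C2 breaks and C1-O4 breaks. C2-C1 rises to a double bond, O4-C3 rises to a double bond, and C3-O6 drops to a single bond. At the transition state the reacting atoms form a ring of six atoms.

The step drawn here, read from left to right, is an ester pyrolysis (syn elimination of an acid from a carboxylic or carbonic ester).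

How high does this saddle point stand above the reactant? And what becomes of that height as we change the kind of energy, the method and the surroundings?

First we fix our convention. Unless something else is named, an energy here is an electronic energy at ωB97M-V/def2-TZVP on geometries from B3LYP-D3(BJ)/def2-SVP in the gas phase, and a barrier is counted from the reactant at its lowest located minimum. Our starting number is a barrier of 51.3 kcal/mol in electronic energy above the reactant at its lowest located minimum at ωB97M-V/def2-TZVP//B3LYP-D3(BJ)/def2-SVP in the gas phase.

Now we walk through the kinds of energy. Zero-point energy enters, and the saddle point stands at a barrier of 46.5 kcal/mol in electronic energy with zero-point energy above the reactant at its lowest located minimum at ωB97M-V/def2-TZVP//B3LYP-D3(BJ)/def2-SVP in the gas phase. Enthalpy comes next, with a barrier of 46.5 kcal/mol in enthalpy above the reactant at its lowest located minimum at ωB97M-V/def2-TZVP//B3LYP-D3(BJ)/def2-SVP in the gas phase. Free energy brings us to a barrier of 47.1 kcal/mol in free energy (harmonic, 1 atm) above the reactant at its lowest located minimum at ωB97M-V/def2-TZVP//B3LYP-D3(BJ)/def2-SVP in the gas phase.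

The treatment of low modes after Grimme gives each vibration an entropy between that of a harmonic oscillator and that of a free rotor, closer to the rotor the softer the vibration, while zero-point energy and enthalpy stay harmonic. With that treatment we write a barrier of 46.7 kcal/mol in free energy (low modes after Grimme, 1 atm) above the reactant at its lowest located minimum at ωB97M-V/def2-TZVP//B3LYP-D3(BJ)/def2-SVP in the gas phase. Then we change the standard state, and the harmonic treatment shows a barrier of 47.1 kcal/mol in free energy (harmonic, 1 M) above the reactant at its lowest located minimum at ωB97M-V/def2-TZVP//B3LYP-D3(BJ)/def2-SVP in the gas phase.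

Next we hold the structures still and change the method. Keeping the structures of the saddle point and of the minima on both sides as B3LYP-D3(BJ)/def2-SVP gave them, the barrier in electronic energy above the reactant at its lowest located minimum in the gas phase is 46.7 kcal/mol at B3LYP-D3(BJ)/def2-SVP, 49.6 kcal/mol at B3LYP-D3(BJ)/6-31G(d), 46.4 kcal/mol at B3LYP-D3(BJ)/def2-TZVP, 56.2 kcal/mol at M06-2X/6-31G(d) and 51.3 kcal/mol at ωB97M-V/def2-TZVP. Now we take these one at a time from the level of the geometries. Going from B3LYP-D3(BJ)/def2-SVP to B3LYP-D3(BJ)/6-31G(d)//B3LYP-D3(BJ)/def2-SVP, in electronic energy in the gas phase, raises the barrier, counted from the reactant at its lowest located minimum, by 2.9 kcal/mol. Likewise, going from B3LYP-D3(BJ)/def2-SVP to M06-2X/6-31G(d)//B3LYP-D3(BJ)/def2-SVP, in electronic energy in the gas phase, raises the barrier, counted from the reactant at its lowest located minimum, by 9.5 kcal/mol.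

Last come the surroundings. For the first solvent, going from the gas phase to the SMD (solvation model based on density) continuum model of acetonitrile at B3LYP-D3(BJ)/def2-SVP, in electronic energy, moves the barrier, counted from the reactant at its lowest located minimum, by 0.1 kcal/mol, which counts as about the same. For the second solvent, going from the gas phase to the SMD (solvation model based on density) continuum model of toluene at B3LYP-D3(BJ)/def2-SVP, in electronic energy, moves the barrier, counted from the reactant at its lowest located minimum, by 0.1 kcal/mol, which counts as about the same.

Where does the step lead? The step has a 9.7 kcal/mol reaction energy in electronic energy between the minima at the two ends of the path at ωB97M-V/def2-TZVP//B3LYP-D3(BJ)/def2-SVP in the gas phase.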